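Notes to self on the closure of `CC1=CN(N)CO1` to `C[C@@]12[CH-][N@+]1(N)CO2`.

The forecaster's first thought on seeing the structures: it pictured the ring nitrogen swinging over onto the alkene carbon that carries the methyl group and the ring oxygen. The forecaster reasoned that the nitrogen lone pair already leans toward that carbon through the double bond. The forecaster thought that the closure would pay for a broken double bond, for a three-membered ring and for separated charges. It reasoned that the gas phase should give those charges no help, and that the amino group on nitrogen would pull density away from the attacking atom. The forecaster concluded that the barrier should be very high. It reasoned that the transition state would therefore be late, with the new bond expected to stand somewhat above its final length in the small ring.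

What the drawing says, for reference. With labels the step is `C[C:1]1=[CH:5][N:7](N)CO1>>C[C@:1]12OC[N@@+:7]1(N)[CH-:5]2`. In the reactant C1 and N7 are both attached to C5, so joining them makes a ring of three atoms: C1, C5 and N7. N7-C1 forms. In the product as drawn, N7 has four substituents and a formal positive charge, and C5 carries the formal negative charge. The five-membered ring stays, so the product is bicyclic.

Now the calculation, geometry before energy. The saddle point has a single imaginary frequency of 469i cm-1, and the path runs in one stage. The calculation puts N7-C1 at 1.78 Å at the transition state, against N7-C1 at 1.52 Å at the product end of the path. On that length: the blind forecast of 1.80 Å for N7-C1 at the transition state was 0.02 Å too long, which counts as a hit.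

How far along is the electronic change at that point? A convention to keep in mind: the bond orders are of Wiberg's kind, in the IAO basis and the charges are IAO charges, at B3LYP-D3(BJ)/def2-SVP. The calculation gives an N7-C1 bond order of 0.53 at the transition state and a C1-C5 bond order of 1.26. On the same scale, N7-C1 stands at 65% of its change in bond order. For the charges, the calculation gives a charge of -0.16 e on N7 at the reactant end of the path and a charge of -0.01 e on N7 at the transition state. The carbon partner shows a charge of 0.18 e on C1 at the reactant end of the path and a charge of 0.32 e on C1 at the transition state. On the position of the saddle point: the blind forecast that the transition state would be late holds: the saddle point is late.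

Then the energies. Convention for these notes: unless something else is named, an energy here is an electronic energy at ωB97M-V/def2-TZVP on geometries from B3LYP-D3(BJ)/def2-SVP in the gas phase, and a barrier is counted from the minimum at the reactant end of the path. Between the two ends, the calculation gives a reaction energy in electronic energy between the minima at the two ends of the path at ωB97M-V/def2-TZVP//B3LYP-D3(BJ)/def2-SVP in the gas phase that comes to 73.7 kcal/mol. For the height I checked the other functionals as well. The calculation gives a barrier in electronic energy above the minimum at the reactant end of the path at B3LYP-D3(BJ)/def2-SVP in the gas phase that comes to 81.0 kcal/mol. A second functional gives a barrier in electronic energy above the minimum at the reactant end of the path at M06-2X/def2-TZVP//B3LYP-D3(BJ)/def2-SVP in the gas phase that comes to 82.2 kcal/mol. The one to keep is a barrier in electronic energy above the minimum at the reactant end of the path at ωB97M-V/def2-TZVP//B3LYP-D3(BJ)/def2-SVP in the gas phase that comes to 81.5 kcal/mol. On the barrier: the blind forecast of 52.0 kcal/mol for the barrier in electronic energy above the minimum at the reactant end of the path at ωB97M-V/def2-TZVP//B3LYP-D3(BJ)/def2-SVP in the gas phase was 29.5 kcal/mol too low.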